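A: On both sides of this step the same atoms hold the same bonds, and the ring carbon bearing the sulfonyl group keeps its drawn arrangement. Here is the molecule: `S(c1ccccc1)(=O)(=O)[C@H]1C[CH2:1][N:3]([CH2:5]1)[C:4]([c:7]1c(O)cc(O)c[cH:2]1)=[O:6]`

B: No bond forms or breaks: this is a rotation about the bond from carbon to nitrogen of a tertiary amide.

A: N3 sits in a saturated five-membered ring, bonded there to C1 and C5. C5 is bonded to the ring carbon that carries the phenylsulfonyl group, whereas C1 is separated from that carbon by a methylene group. Outside the ring, N3 is bonded to C4, the carbonyl carbon, which holds O6 and C7.

B: C7 belongs to a benzene ring. That ring has C2, bearing hydrogen, on one side of C7 and a hydroxy-bearing carbon on the other, with a second hydroxy group opposite C7.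

A: What supplied the numbers for this motion?

B: The neural network potential OrbMol v2 yielded energies and geometries.

A: Which ring carbon stands on the side of O6 at each end of the turn?

B: C1 and C5 trade places: C1 is on the side of O6 at the start, C5 at the end. At the start the dihedral angle O6-C4-N3-C1 is about 0°, at the transition state 58°, at the end about 165°. The dihedral angle O6-C4-N3-C5 reads -61° in the transition structure, against about -160° at the start and about 5° at the end.

A: How do the two ring carbons sit when the turn is halfway through?

B: At the saddle point both groups on N3 lean toward O6, one on each face of the carbonyl plane.

A: Does N3 keep its shape along the way, and what happens to the bond that turns?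

B: The total of the bond angles around N3 goes from 357° at the start to about 330° in the transition structure and to 358° at the end. C4-N3 passes from 1.36 Å at the start to 1.43 Å at the saddle and to 1.36 Å at the end.

A: Does the benzene ring stay still while the amide turns?

B: The group joined through C4-C7 turns as well. The departure from flat about C4-C7 goes from about 25° through about 0° at the transition state to about 25°. C4-C7 goes from 1.48 Å through 1.45 Å in the transition state to 1.48 Å. The potential imitates ωB97M-V with def2-TZVPD.

A: What does passage over the top cost, and how do the two ends compare?

B: Values are gas-phase electronic energy, measured from the starting form.

A: The path from the first form crosses a 14.3 kcal/mol barrier.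

B: The path was followed from a single initial conformer.

A: End minus start is 0.8 kcal/mol, too little to call one the lower.

B: Just one of the two paths over the top was computed.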